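In the allylic selenoxide `C[Se@@:3](=[O:6])[CH2:5]/[CH:7]=[CH:4]/c1ccccc1Cl`, selenium Se3 carries a methyl group, the oxygen O6 and the methylene carbon C5, and it is a stereocentre as drawn. At the far end of the allyl unit, C4 bears an ortho-chlorophenyl group and one hydrogen. The reaction as drawn is `C[Se@@:3](=[O:6])[CH2:5]/[CH:7]=[CH:4]/c1ccccc1Cl>>C[Se:3][O:6][C@H:4](c1ccccc1Cl)[CH:7]=[CH2:5]`. The step drawn here, read from left to right, is a [2,3]-sigmatropic rearrangement of an allylic sulfoxide or selenoxide (the Mislow-Evans type). In the reactant, C5 is joined to C7 by a single bond, and C7 is joined to C4 by a double bond drawn trans. In the product `[CH2:5]=[CH:7][C@H:4]([O:6][Se:3]C)c1ccccc1Cl`, O6 is bonded to both Se3 and C4, and selenium has only the methyl group and O6 as its partners. C4 is now a stereocentre as drawn, with the aryl group, one hydrogen, O6 and C7 around it, and C5 is a terminal methylene. The C4-O6 bond forms and the C5-Se3 bond breaks. C7-C5 rises to a double bond, C4-C7 drops to a single bond, and Se3-O6 drops to a single bond. At the saddle point, the reacting atoms Se3, O6, C4, C7 and C5 form a ring of five atoms. One level serves throughout, B3LYP-D3(BJ)/def2-SVP, and the energies are electronic; each barrier stands above the reactant at its lowest located minimum; the structures are the gas-phase ones throughout, and a solvent model is laid on them in single-point calculations. This step's barrier stands at 8.1 kcal/mol in the gas phase and at 9.7 kcal/mol in a conductor-like polarizable continuum model of toluene: the change of medium shifts the barrier by +1.6 kcal/mol. Taking the 157 counted steps of the class together, the barrier shifts by a median of +1.5 kcal/mol, in eight of ten steps by +1.0 kcal/mol to +1.8 kcal/mol; this step, itself counted, lies within that span. Where a further step of this class comes in, the estimate of the barrier in the conductor-like model of toluene is the value in the gas phase plus 1.5 kcal/mol; the margin on that is 0.5 kcal/mol (so far does the span reach from its median); the margin speaks of the shift alone and leaves open whether the continuum model is right. Taking this step as the case, 8.1 kcal/mol plus 1.5 kcal/mol is 9.6 kcal/mol; computed in the conductor-like model of toluene, the barrier is 9.7 kcal/mol, so that 0.1 kcal/mol lies between the two, inside the margin; the barrier in the gas phase, left as it is, lies 1.6 kcal/mol from the value computed in the conductor-like model of toluene. On the same geometries the more reliable ωB97M-V/def2-TZVP gives this step a gas-phase barrier of 17.2 kcal/mol.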